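For the step `C[N:5]1[CH2:2][C@@:7](C)(C2OCCO2)[C:4]1=O>>C[N:5]=[C:4]=O.C[C:7](C1OCCO1)=[CH2:2]`, what is "the barrier", and which numbers can that one word stand for?

C7-C4 and C2-N5 are the bonds that break; C7-C2 rises to a double bond, and N5-C4 rises to a double bond. The reactant `C[N:5]1[CH2:2][C@@:7](C)(C2OCCO2)[C:4]1=O` holds a four-membered ring. That ring runs from N5 through C2 and C7 to C4 and back to N5. C7 carries a methyl group and a dioxolane ring, N5 carries a methyl group, and C4 carries the carbonyl oxygen. Breaking C7-C4 and C2-N5 separates the ring into `C[N:5]=[C:4]=O`, which keeps N5 and C4, and `[CH2:2]=[C:7](C)C1OCCO1`, which keeps C7 and C2.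

As drawn, from left to right, this step is a [2+2] cycloreversion of a beta-lactam to an alkene and an isocyanate.

How high does the saddle point of this step stand above the reactant? What happens to that figure as the bare electronic energy gives way to other kinds of energy? And where does the path end?

A barrier needs a convention before it has a value: the level is ωB97M-V/def2-TZVP//B3LYP-D3(BJ)/def2-SVP in the gas phase, the energies are given in electronic energy and a barrier is counted from the reactant at its lowest located minimum, unless something else is named. Under this convention the calculation finds a 61.6 kcal/mol barrier above the reactant at its lowest located minimum, in electronic energy at ωB97M-V/def2-TZVP//B3LYP-D3(BJ)/def2-SVP in the gas phase.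

Zero-point energy comes next, with a 58.5 kcal/mol barrier above the reactant at its lowest located minimum, in electronic energy with zero-point energy at ωB97M-V/def2-TZVP//B3LYP-D3(BJ)/def2-SVP in the gas phase. The enthalpy of activation is the heat content of the saddle point minus that of the reactant, with the zero-point and thermal energies of both included. In these terms the step has a 58.7 kcal/mol barrier above the reactant at its lowest located minimum, in enthalpy at ωB97M-V/def2-TZVP//B3LYP-D3(BJ)/def2-SVP in the gas phase. The harmonic free energy comes to a 58.2 kcal/mol barrier above the reactant at its lowest located minimum, in free energy (harmonic, 1 atm) at ωB97M-V/def2-TZVP//B3LYP-D3(BJ)/def2-SVP in the gas phase. Treating the low modes after Grimme gives a 58.3 kcal/mol barrier above the reactant at its lowest located minimum, in free energy (low modes after Grimme, 1 atm) at ωB97M-V/def2-TZVP//B3LYP-D3(BJ)/def2-SVP in the gas phase.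

The last choice is the standard state. On the molar standard state the harmonic free energy shows a 58.2 kcal/mol barrier above the reactant at its lowest located minimum, in free energy (harmonic, 1 M) at ωB97M-V/def2-TZVP//B3LYP-D3(BJ)/def2-SVP in the gas phase. The molar figure with the low modes after Grimme is a 58.3 kcal/mol barrier above the reactant at its lowest located minimum, in free energy (low modes after Grimme, 1 M) at ωB97M-V/def2-TZVP//B3LYP-D3(BJ)/def2-SVP in the gas phase.

The passage from kind to kind can also be read as shifts. At B3LYP-D3(BJ)/def2-SVP in the gas phase, electronic energy with zero-point energy in place of electronic energy lowers the barrier, counted from the reactant at its lowest located minimum, by 3.1 kcal/mol. For the enthalpy, at B3LYP-D3(BJ)/def2-SVP in the gas phase, enthalpy in place of electronic energy lowers the barrier, counted from the reactant at its lowest located minimum, by 2.9 kcal/mol. For the free energy, at B3LYP-D3(BJ)/def2-SVP in the gas phase, free energy (harmonic, 1 atm) in place of electronic energy lowers the barrier, counted from the reactant at its lowest located minimum, by 3.4 kcal/mol.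

The path has a reaction energy of 14.8 kcal/mol between the minima at the two ends of the path, in electronic energy at ωB97M-V/def2-TZVP//B3LYP-D3(BJ)/def2-SVP in the gas phase. The step has a reaction energy of 13.2 kcal/mol between the minima at the two ends of the path, in electronic energy at B3LYP-D3(BJ)/def2-SVP in the gas phase.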